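In `Cc1ccc(C[C:7]#[CH:2])cc1.C[B:8](Cl)[Cl:9]>>Cc1ccc(C/[C:7](=[CH:2]/[B:8](C)Cl)[Cl:9])cc1`, which new bond has come further at the transition state, C2-B8 or C7-Cl9?

The step drawn here, read from left to right, is a haloboration of an alkyne, boron and the halogen adding to one side over four centres. Partner A is `[CH:2]#[C:7]Cc1ccc(C)cc1`, which bears C2 and C7, and partner B is `C[B:8](Cl)[Cl:9]`, which bears B8 and Cl9.

C2 is the terminal alkyne carbon and carries one hydrogen. C7 is the internal alkyne carbon and carries the methylene group that leads to the methyl-substituted benzene ring. B8 carries a methyl group and two chlorine atoms, and Cl9 is one of those two. Two bonds form, C2-B8 and C7-Cl9, and one breaks, B8-Cl9, while C2-C7 is drawn triple on the left and double on the right. The methyl group and the other chlorine stay on boron. Boron ends on the carbon that bears the hydrogen, and chlorine ends on the carbon that bears the methylene group. Three questions are open: how far has each of these bonds come at the saddle point, which partner gives electrons, and how high is the barrier?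

Start with the geometry. Charges are IAO charges and bond orders are Wiberg bond orders in the IAO basis, at B3LYP-D3(BJ)/def2-SVP. The saddle point shows 1.68 Å for C2-B8 and 2.50 Å for C7-Cl9 and 1.98 Å for B8-Cl9 at the transition state. For comparison, the optimised structures have B8-Cl9 measuring 1.77 Å at the reactant end of the path, C2-B8 measuring 1.55 Å at the product end of the path and C7-Cl9 measuring 1.76 Å. Bond orders put a figure on the progress. C2-B8 stands at 66% of its change in bond order at the transition state, while C7-Cl9 stands at 20% of its change in bond order. For the bond that breaks, B8-Cl9 stands at 37% of its change in bond order. At the transition state, C7-Cl9 is less advanced than C2-B8, and at the transition state, B8-Cl9 is less advanced than C2-B8. This is a central transition state, and on average the three forming and breaking bonds stand at 41% of their change in bond order at the transition state.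

Which way does charge move? The gap from the HOMO of partner B to the LUMO of partner A at B3LYP-D3(BJ)/def2-SVP, 8.1 eV, is larger than the gap from the HOMO of partner A to the LUMO of partner B at B3LYP-D3(BJ)/def2-SVP, 5.4 eV. Partner A has given up 0.38 e of charge at the transition state, and partner B has taken up 0.38 e of charge at the transition state. At the carbon end of the new carbon-chlorine bond stand a charge of -0.02 e on C7 at the reactant end of the path and a charge of 0.21 e on C7 at the transition state. At its chlorine end stand a charge of -0.07 e on Cl9 at the reactant end of the path and a charge of -0.24 e on Cl9 at the transition state.

That leaves the height. Unless something else is named, an energy here is an electronic energy at ωB97M-V/def2-TZVP on geometries from B3LYP-D3(BJ)/def2-SVP in the gas phase and a barrier is counted from the complex of the two partners. The climb comes out as a barrier that comes to 18.9 kcal/mol above the complex of the two partners, in electronic energy at ωB97M-V/def2-TZVP//B3LYP-D3(BJ)/def2-SVP in the gas phase. The step ends with a reaction energy that comes to -12.4 kcal/mol between the minima at the two ends of the path, in electronic energy at ωB97M-V/def2-TZVP//B3LYP-D3(BJ)/def2-SVP in the gas phase.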